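`c1ccc(Cl)[c:6]([N:3]([C:1](COc2c(c(no2)C(F)(F)F)C)=[O:4])[CH3:5])[cH:2]1`

The part that moves is the link C1-N3, between the carbonyl carbon and the nitrogen that bears the aryl ring, in this molecule: `c1ccc(Cl)[c:6]([N:3]([C:1](COc2c(c(no2)C(F)(F)F)C)=[O:4])[CH3:5])[cH:2]1`. The motion is a turn about the carbon-nitrogen bond in an N-aryl amide. C1 carries the carbonyl oxygen O4 and a methylene, and that methylene leads through an ether oxygen to an isoxazole ring with a methyl group and a trifluoromethyl group. The ether oxygen joins the isoxazole at the carbon beside the ring oxygen. N3 carries the methyl C5 and the aryl ring through C6. A chlorine sits on one ring carbon beside C6, and C2, on the other side of C6, bears hydrogen. In the first minimum C6 stands on the side of O4, and in the second minimum C5 does. The origin of both geometries and energies is OrbMol v2, a neural network potential.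

A forecast came first, made from the drawing, the kind of step and a note on the starting form, with no number in hand. The forecaster read C1-N3 as an amide bond with partial double character, fed by the nitrogen lone pair into the carbonyl, and reasoned that turning it would break that overlap, leaving a pyramidal N3 and a bond stretched toward a plain single bond at the saddle. The ortho chlorine, in that reading, held the aryl ring nearly perpendicular to the amide plane, yet the ring still pulled electrons through the sigma framework and crowded N3, and both effects placed the barrier below that of a simple dialkyl amide. The electron-poor methylene on C1 was taken to push the barrier back up a little. The forecaster judged the start the poorer minimum, with the carbonyl oxygen lone pairs facing the pi cloud of the ring, and the end the better one, with the small methyl beside O4 and the ring stacked next to the methylene. Starting from the higher minimum, the forecaster trimmed the barrier further and settled on a figure.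

The angles at the axis track the turn. The dihedral angle O4-C1-N3-C5 is about 180° in the first minimum, 62° in the transition structure and about -5° in the second minimum. The torsion angle O4-C1-N3-C6 reads -87° in the transition structure, against about 5° in the first minimum and about -175° in the second minimum. Next comes the bond itself. C1-N3 runs from 1.36 Å through 1.44 Å at the transition state to 1.36 Å. For the axis at the saddle point the guess, 1.44 Å, equals what was computed. The total of the bond angles around N3 moves from 360° through about 350° at the saddle to 360°. In the first minimum C1-O4 is 1.21 Å, at the saddle point 1.20 Å, in the second minimum 1.21 Å. Then the aryl ring on N3. The departure from flat about N3-C6 reads about 15° at the transition state, against about 70° in the first minimum and about 80° in the second minimum. A turn about N3-C6 comes with the motion. OrbMol v2 mimics ωB97M-V with def2-TZVPD. Now for the energies of those points. Barriers start from the starting form, in gas-phase electronic energy. The turn needs a climb of 15.0 kcal/mol to the saddle point. The barrier comes from a single initial conformer. For the barrier the guess, 15.0 kcal/mol, equals what was computed. Counted from the start, the final form is 3.1 kcal/mol lower. That leaves 18.1 kcal/mol for the reverse step. The guess for the end minus the start, -2.0 kcal/mol, lay 1.1 kcal/mol too high. Only one of the two paths over the top was followed.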